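Notes to self on the ethyl shift in `C[CH2:3][C:9](=O)[N:8]=[C:1]=N`. Read the drawing before anything else. C9 is a carbonyl carbon: it carries the oxygen, the ethyl group through its methylene carbon C3, and the nitrogen N8. N8 is in turn double-bonded to C1, and C1 is double-bonded to a terminal nitrogen that bears one hydrogen. So the atoms C3, C9, N8 and C1 stand in a row, and C3 and C1 are the two ends of it.

Both channels make the same changes. C3-C1 forms and C3-C9 breaks. In the product C1 has the ethyl group, the terminal nitrogen with its hydrogen, and N8, which now belongs to an isocyanate group built on C9. The reacting atoms form a ring of four atoms at the transition state. The fork lies only in the geometry drawn at the double bond between C1 and the terminal nitrogen. Channel 1 gives `[H]/N=C(\CC)N=C=O`. Channel 2 gives `[H]/N=C(/CC)N=C=O`. Full labelled version of channel 1, for reference: `C[CH2:3][C:9](=O)[N:8]=[C:1]=N>>[H]/N=[C:1](/[N:8]=[C:9]=O)[CH2:3]C`.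

What would one guess from the drawings alone? The forecaster reasoned that the placement of the hydrogen on the terminal nitrogen would be fixed at the transition state. The forecaster pictured the hydrogen beside the ethyl group in channel 1 and beside N8 in channel 2. For channel 2 it reasoned that the lone pair of the terminal nitrogen would face away from N8, and that the hydrogen could lean toward N8 with some stabilising effect. For channel 1 it reasoned that the two nitrogen lone pairs would sit side by side and repel each other. The contact between the hydrogen and the ethyl group was thought to cost less than that repulsion. The forecaster expected that channel 2 would have its transition state beneath that of channel 1, and that the gap would be small because the two rings should otherwise be alike.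

Now the ground rules for the numbers: the level is B3LYP-D3/TZVP in the gas phase and the energies are given in electronic energy, unless something else is named; a barrier is counted from the reactant as the data set optimised it on its own. The energies are the RGD1 data set's own, at B3LYP-D3/TZVP; the set assigned each saddle point to its reaction with a trained classifier and reports no path followed from any of them at a DFT level; bond orders and charges are ours, at B3LYP-D3(BJ)/def2-SVP on the data set's geometries. For anything about how much a bond has changed, bond orders are Wiberg bond orders in the IAO basis, at B3LYP-D3(BJ)/def2-SVP on the data set's geometries.

Look at the saddle points next. On their position: the transition state is central in both channels. Setting the two side by side bond by bond, the two channels are about the same in the mean share of their change in bond order that the two forming and breaking bonds have made, the share of its change in bond order that C3-C1 has made, the share of its change in bond order that C3-C9 has made and the synchronicity, all at the transition state. I take that as all there is to note on C3-C1 and C3-C9 at the transition state.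

The two products differ only at one double bond. The calculation gives this for the two sides: the reaction energy in electronic energy at B3LYP-D3/TZVP in the gas phase (between the molecules of the two sides, each as the data set optimised it on its own) on channel 1, -7.7 kcal/mol, and that on channel 2, -7.7 kcal/mol, are about the same.

Then the barriers. On which channel sits where: the blind forecast that channel 2 would have the lower barrier does not hold: the barrier in electronic energy at B3LYP-D3/TZVP in the gas phase (above the reactant as the data set optimised it on its own) on channel 2, 72.0 kcal/mol, is higher than that on channel 1, 68.3 kcal/mol. On the size of the gap: the blind forecast of 2.0 kcal/mol for the gap by which channel 2 would lie below the other, both barriers taken in electronic energy at B3LYP-D3/TZVP in the gas phase (above the reactant as the data set optimised it on its own), came out 5.7 kcal/mol too large. As the calculation has it, the barrier in electronic energy at B3LYP-D3/TZVP in the gas phase (above the reactant as the data set optimised it on its own) of channel 2 lies 3.7 kcal/mol above that of channel 1.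

One caution for later use, about what these two barriers cover. No winner is named among these channels: the data set holds further channels from this reactant that are not told here.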